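I start with what the forecaster could see. It had the two drawn molecules, the list of bonds that change, the method and the question. It had no energy, no length, no bond order. Let me lay out the same starting material for myself.

The reaction is `[CH2:7]=[O+:9][O-:1].O=C[C:8](Cl)=[CH2:2]>>O=C[C@@:8]1(Cl)[O:1][O:9][CH2:7][CH2:2]1`. To name the players, partner A is `[CH2:7]=[O+:9][O-:1]`, which bears O1, C7 and O9, and partner B is `[CH2:2]=[C:8](Cl)C=O`, which bears C2 and C8. I read the drawing. O1 carries the formal negative charge, O9 the formal positive one, and C7 is a methylene carbon. On the other molecule C2 is a methylene end, and C8 bears the chlorine and the aldehyde group. C7-C2 forms. O1-C8 forms. Both new bonds close one ring, so the product `O=C[C@]1(Cl)CCOO1` is a five-membered ring with two neighbouring oxygens in it. The shape given for the saddle point is endo, with the aldehyde carbonyl group s-trans to the reacting C2-C8 double bond.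

Now the forecaster's line of thought. The forecaster reasoned that both new bonds would be made in one act, with no bond broken outright. It reasoned that additions of this kind should release a lot of energy and should have small barriers. The forecaster thought that C2 would be the more open and more reactive end of the alkene, and that C8 would be the harder end to reach. It expected C7-C2 to be the shorter of the two contacts at the saddle point and O1-C8 the longer. Because the step should run strongly toward the product, the forecaster concluded that the saddle point would come early, with both contacts still long. The barrier, it reasoned, should be low yet still positive, since the way the two ends are paired was thought to be a mismatch.

I commit to that as the expectation. Now the calculation, geometry first.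

For the carbon-carbon contact the optimised saddle point has a C7-C2 distance of 2.52 Å at the transition state. On that contact, the forecast of 2.20 Å for C7-C2 came out 0.32 Å too short. For scale, the finished ring has a C7-C2 distance of 1.52 Å at the product end of the path.

Next contact. The oxygen end sits at an O1-C8 distance of 2.59 Å at the transition state. The forecast of 2.40 Å for O1-C8 came out 0.19 Å too short. In the ring the same pair ends at an O1-C8 distance of 1.38 Å at the product end of the path.

Lengths are done. How far has the bonding itself come? I need a convention for that: bond orders are Wiberg bond orders in the IAO basis and charges are IAO charges, at B3LYP-D3(BJ)/def2-SVP. With it, C7-C2 has covered 9% of the way to its product bond order at the transition state, and O1-C8 has covered 4% of the way to its product bond order. I take the mean as well: the two forming bonds have made 7% of their change in bond order on average. The other two bonds on my list appear as C7-O9 with a bond order of 1.48 and C2-C8 with a bond order of 1.71. As to where the saddle point lies on the path, the blind forecast that the transition state would be early holds: the transition state is early.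

Now energies. One convention before any of them: what follows is electronic energy at ωB97M-V/def2-TZVP on geometries from B3LYP-D3(BJ)/def2-SVP in the gas phase wherever nothing else is named, with each barrier counted from the separated molecules. I begin with the whole step, which ends at a reaction energy in electronic energy between the separate, relaxed molecules of the two sides at ωB97M-V/def2-TZVP//B3LYP-D3(BJ)/def2-SVP in the gas phase that comes to -71.1 kcal/mol.

Then I ask what it costs to bring the two molecules into their saddle-point shapes. At the level of the geometry, the 1.6 kcal/mol of electronic energy to distort partner A, the 1.3 kcal/mol of electronic energy to distort partner B and the electronic interaction energy of -10.9 kcal/mol between them add up to the barrier of -8.0 kcal/mol in electronic energy above the separated molecules at B3LYP-D3(BJ)/def2-SVP in the gas phase. I note the sign and move on.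

What does a medium do to it? In the polar case, going from the gas phase to the SMD (solvation model based on density) continuum model of acetonitrile at B3LYP-D3(BJ)/def2-SVP, in electronic energy, lowers the barrier, counted from the separated molecules, by 2.0 kcal/mol.

Last question: how high is the barrier in the convention that I set? The answer is a barrier in electronic energy above the separated molecules at ωB97M-V/def2-TZVP//B3LYP-D3(BJ)/def2-SVP in the gas phase that comes to -5.6 kcal/mol. Set against that number, the blind forecast of 7.0 kcal/mol for the barrier in electronic energy above the separated molecules at ωB97M-V/def2-TZVP//B3LYP-D3(BJ)/def2-SVP in the gas phase came out 12.6 kcal/mol too high.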